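Which bonds form and which change when the two molecules of this step combine: `C[C:1]#[N+:8][S-:2].C1C[C:5](=[O:4])C1>>C[C:1]1=[N:8][S:2][O:4][C:5]12CCC2`?

On the left, `C[C:1]#[N+:8][S-:2]` has a methyl group on C1, N8 carries the positive formal charge and S2 carries the negative one. The second molecule, `[O:4]=[C:5]1CCC1`, is cyclobutanone: C5 is its carbonyl carbon, a member of the four-membered ring, and O4 is the carbonyl oxygen.

The step drawn here, read from left to right, is a 1,3-dipolar cycloaddition of a nitrile sulfide to a carbonyl group. This way round is one of two ways in which these two partners could add; calculation alone does not settle which way such partners take in an experiment.

Two bonds form: C1-C5 joins the nitrile carbon to the carbonyl carbon, and S2-O4 joins the sulfur to the carbonyl oxygen. No pair of bonded atoms comes apart. C5-O4 drops to a single bond, and C1-N8, drawn triple on the left, is drawn double on the right. The new bonds close a five-membered ring of C1, N8, S2, O4 and C5 in the single product, `C[C:1]1=[N:8][S:2][O:4][C:5]12CCC2`, which bears neither formal charge. C5 is the spiro atom shared by this new ring and the four-membered ring.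

The geometries, the harmonic frequencies and the energies all come from one level, B3LYP-D3(BJ)/def2-SVP in the gas phase; throughout this class two molecules become one; the two reaction energies told here are taken between the separate, relaxed molecules of the two sides, as the product side's energy less the reactant side's; free energies are for ideal gases at 298.15 K, each species at 1 atm. The correction of this step is +16.5 kcal/mol: its reaction energy is -12.5 kcal/mol in electronic energy and 4.0 kcal/mol in free energy. By itself the entropy term is +14.1 kcal/mol: of two molecules' translation and rotation only one molecule's is left in the product; the rest of the correction, +2.4 kcal/mol, is zero-point energy and thermal enthalpy. Class aside, over 22,021 computed steps in which two molecules become one, none larger than 28 non-hydrogen atoms, the corrections have their median at +18.1 kcal/mol; +16.1 kcal/mol to +19.7 kcal/mol holds four in five; where no class is known, add 18.1 kcal/mol to the electronic reaction energy and keep a margin of 2.0 kcal/mol. That margin comes from the classes counted, most of them cycloadditions, and does not hold for every class: many steps that join two molecules add only about 15 kcal/mol. For the 63 steps counted in this class alone the correction has a median of +17.1 kcal/mol and spans +15.7 kcal/mol to +18.1 kcal/mol in four cases of five; this step lies inside that range. With the class known, add 17.1 kcal/mol to a further step's electronic reaction energy to get the one in free energy, with a margin of 1.4 kcal/mol, that range's farthest reach from its median; such a margin covers the correction alone and says nothing of how accurate either reaction energy is. The coarser rule, worked on this step, gives 5.6 kcal/mol where the calculation has 4.0 kcal/mol: 1.6 kcal/mol apart, inside the coarser rule's margin of 2.0 kcal/mol. With the class's median instead, -12.5 kcal/mol plus 17.1 kcal/mol makes 4.6 kcal/mol, 0.6 kcal/mol away from the computed 4.0 kcal/mol, inside the class's margin of 1.4 kcal/mol; of the two the class's rule lands nearer. This step's electronic reaction energy is better taken from ωB97M-V/def2-TZVP, which on the same geometries gives -22.4 kcal/mol. In free energy that makes -5.9 kcal/mol, which is downhill, not uphill.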